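`C/[N:5]=[CH:8]/[C:9]([N+](=O)[O-])=[CH:1]\[O:2][C:3](C)=O>>C[N:5](/[CH:8]=[C:9](/[N+](=O)[O-])[CH:1]=[O:2])[C:3](C)=O`

`CCO[C:9](/[CH:8]=[N:5]/C)=[CH:1]/[O:2][C:3](C)=O>>CCO/[C:9](=[CH:8]/[N:5](C)[C:3](C)=O)[CH:1]=[O:2]`

One class holds both reactions shown: taken from left to right as drawn, either one is a 1,5-shift of an acyl group from oxygen to nitrogen.

Both reactions share one reacting frame: a single molecule on each side, with a methyl group on N5 and an acetyl group whose carbonyl carbon is C3. On the left-hand side of the nitro member and of the ethoxy member, N5 is doubly bonded to C8 as an imine, C8 is joined to C9, C9 is doubly bonded to C1, and C1 bears O2, which carries the acetyl group at C3. On the right-hand side, C3 stands on N5, which holds three single bonds, and C1 with O2 is an aldehyde group on C9. The right-hand side has the new bond N5-C3, and O2-C3 is lost. C8-C9 and C1-O2 each rise to a double bond, while N5-C8 and C9-C1 each drop to a single bond. The one group that is changed stands on C9: the nitro member has a nitro group there, bonded through its nitrogen, and the ethoxy member an ethoxy group, bonded through its oxygen. On both sides of each reaction that group sits on C9, an atom whose bonds change, next to C8 and C1, and further off from N5, O2 and C3.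

Neither the level nor the medium changes: each number is a reaction energy at B3LYP-D3(BJ)/def2-SVP in the gas phase; two reaction energies within 1.0 kcal/mol of each other are too close to call; otherwise the more negative one is named as the lower; for both members the reaction energy is taken between the reactant and the product, each at its lowest located minimum, right-hand side less left-hand side; structures are not part of the comparison: reactants and products are those of B3LYP-D3(BJ)/def2-SVP, and so are the harmonic frequencies; each free energy is that of ideal gases at 1 atm and 298.15 K. In electronic energy, -14.1 kcal/mol is computed as the reaction energy of the nitro member, -7.6 kcal/mol as that of the ethoxy member; the difference comes to 6.5 kcal/mol, and the lower value belongs to the nitro member. For the reaction energy in free energy the calculation returns -13.1 kcal/mol for the nitro member and -5.8 kcal/mol for the ethoxy member; the nitro member's reaction energy is the lower of the two, by 7.3 kcal/mol. The difference, the ethoxy member's reaction energy less the nitro member's, is what a formal exchange would cost or give: the ethoxy member's reaction forwards together with the nitro member's backwards. As the kind of energy changes, the nitro member's reaction energy shifts by +1.0 kcal/mol, the ethoxy member's by +1.8 kcal/mol: the difference goes from +6.5 kcal/mol to +7.3 kcal/mol, a change of 0.8 kcal/mol. From 148 reactions of this class 169 pairs were formed and counted: signs aside, the median is 1.5 kcal/mol for a reaction energy's shift and 0.6 kcal/mol for a difference's change, and 1.1 kcal/mol bounds the change in eight pairs out of ten; a lower member is named in electronic energy in 108 pairs; in free energy that member stays lower in 98, gives way in none, and the call is too close in 10; this pair was itself counted for the class. For a pair of the class that was not counted, estimate the difference in free energy by the one in electronic energy; eight times out of ten the two lie within 1.1 kcal/mol; in 98 of the 108 ranked pairs the lower member stays the same; one reaction energy alone shifts by 1.5 kcal/mol in the median, at least double the 0.6 kcal/mol of a difference; the accuracy of the harmonic treatment is not what these counts test. Held against that rule, this pair's difference changes by 0.8 kcal/mol, within the rule's 1.1 kcal/mol; in electronic energy as in free energy, the lower reaction energy belongs to the nitro member.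

How often such an estimate holds was counted on some computed cases of the class; for further cases it may hold less often.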